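You asked which bonds change in this step, and the drawing answers that first. `[RhH:1]<-1(<-[C-:2]#[O+])(<-[P](c2ccccc2)(C)C)(<-[CH:3](=[CH2:4]1)Cn1cc(N2C[C@@H](OC2=O)COC)cc1)<-[C-]#[O+]>>[Rh:1](<-[P](c1ccccc1)(C)C)([C@@H:3](Cn1cc(N2C[C@H](COC)OC2=O)cc1)[CH3:4])(<-[C-:2]#[O+])<-[C-]#[O+]` As drawn, C4-H1 forms, and Rh1-H1 and Rh1-C4 break. The step is a hydride shift from rhodium to the end carbon of a bound alkene. Every shape and energy below comes from a single source. The source of both geometries and energies is OrbMol v2, which is a neural network potential.

Now read what sits on the metal. The ligands of Rh1 at the start include dimethylphenylphosphine and two carbon monoxide ligands. Alongside those, Rh1 holds H1 directly and grips the alkene carbons C3 and C4 side-on. C4 is the bare end of that alkene, a methylene group. C3 carries the side chain, a methylene group leading to the nitrogen of a pyrrole ring, and that ring bears a cyclic carbamate with a methoxymethyl arm. The side chain keeps all its bonds through the step. In the end drawing, C3 holds Rh1 by a single bond and C4 has become a methyl group.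

The drawing leaves several questions open. Does the alkene begin lined up with H1? The alkene starts turned across the bond from Rh1 to H1 and must line up on the way. How far has H1 travelled from the metal by the top? At the outset Rh1-H1 is 1.57 Å, at the top 1.62 Å. How far along is its new bond? C4-H1 is 1.59 Å at the top and 1.09 Å at the finish. How firmly does the metal hold the alkene carbons at that point? At the top Rh1-C4 reads 2.26 Å, and Rh1-C3 comes to 2.17 Å at the top. What angles frame the moving hydrogen? The angle C3-Rh1-H1 is 78° at the top, and the angle Rh1-H1-C4 is 89° at the top. What becomes of the bond between the alkene carbons? C3-C4 is 1.40 Å at the outset, 1.42 Å at the top and 1.53 Å at the finish. Does the hold of the metal on C2, the carbon of a carbon monoxide ligand, change? Rh1-C2 is 1.93 Å at the outset and 1.91 Å at the top.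

Now for the energies, starting with their level. OrbMol v2 aims to copy ωB97M-V/def2-TZVPD; a small network taught at that level on similar steps corrected its electronic energies. All the figures share a single zero. Barriers start from the first minimum, in gas-phase electronic energy. This step costs a climb of 16.1 kcal/mol to the saddle point. The barrier belongs to a single starting conformer. The step ends 8.7 kcal/mol below its start, which gives a return barrier of 24.8 kcal/mol.

Last, note the scope of these figures. Electronic energies contain no zero-point energy, and a hydrogen moves in this step. Forms with the ligands rearranged were not computed.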